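Which bonds have to be made and broken here, and between which named atoms? Read them off the reaction: `[NH:9]=[CH2:2].C[CH2:1][C:3](C)(C)[NH2:5]>>C[C:3](C)=[NH:5].C[CH2:1][CH2:2][NH2:9]`. Steps of two public data sets, computed anew, with the same pattern of forming, breaking and order-changing bonds between the same elements make up its class.

Now the list, bond by bond. C2-C1 forms. N9-H5 forms. C1-C3 breaks. H5-N5 breaks. Two further bonds keep their atoms and change their order: C3-N5 rises to a double bond, and C2-N9 drops to a single bond.

What are the two molecules you start from? One is methanimine, the parent imine. Its carbon, C2, is a methylene end bearing two hydrogens, and its nitrogen, N9, bears one hydrogen. The other is a primary amine on a quaternary carbon: C3 bears two methyl groups, an ethyl group and the amino group. The ethyl group is joined to C3 through C1, a methylene carbon that bears two hydrogens and a methyl group. The amino nitrogen, N5, bears H5 and one further hydrogen. Every atom as drawn is neutral, and neither molecule contains a ring. The two methyl groups on C3 and the methyl group on C1 take no part, as no bond to them changes.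

What do you have at the end? The new bond C2-C1 gives a chain of three carbons ending in N9, so propylamine forms, with two hydrogens on N9. What remains of the amine is the imine of acetone, in which C3 bears only its two methyl groups besides N5, and N5 bears one hydrogen.

And the saddle point between them? At the transition state the reacting atoms form a ring of six atoms: C1, C2, N9, H5, N5 and C3.

Geometries from B3LYP-D3(BJ)/def2-SVP; on them electronic energies in the gas phase, barriers from the separated molecules. 66.5 kcal/mol at B3LYP/def2-SVP, 60.4 kcal/mol at B3LYP-D3(BJ)/def2-SVP: this step's barrier moves by -6.1 kcal/mol between the two. The 88 steps of its class computed alike show -7.2 kcal/mol in the median for that change, eight of ten between -8.4 kcal/mol and -5.7 kcal/mol: this step lies inside that span. What to allow for on a next step of this class computed alike: 1.5 kcal/mol around the barrier at B3LYP/def2-SVP with the class's median added, as in eight of ten or more of these steps. This step's own sum, 59.3 kcal/mol, misses its barrier at B3LYP-D3(BJ)/def2-SVP by 1.1 kcal/mol: within the allowance; without the median added the miss is 6.1 kcal/mol; this step is one of the 88 steps counted. With the geometries unchanged, a better level, ωB97M-V/def2-TZVP, gives this step a barrier of 73.5 kcal/mol.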